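Question: how high is the barrier, and what does the transition state look like, when the two molecules of `C/[N+:4]([CH2-:2])=[CH:7]\C#N.C/[CH:5]=[CH:8]/C=O>>C[N:4]1[CH2:2][C@H:8](C=O)[C@@H:5](C)[C@H:7]1C#N` join in the exo arrangement, with the aldehyde's carbonyl group s-cis to the reacting double bond beside it?

The forecaster could see the drawn structures, the list of bonds that change, the method and the medium. It could see no energy, no length and no bond order. To name the molecules: partner A is `[CH2-:2]/[N+:4](C)=[CH:7]/C#N`, which bears C2, N4 and C7, and partner B is `C/[CH:5]=[CH:8]/C=O`, which bears C5 and C8. In partner A, C2 is a methylene end with a formal negative charge, N4 carries a methyl group and the formal positive charge, and C7 carries the cyano group. In partner B, C5 carries a methyl group and C8 carries the aldehyde group. C7-C5 forms and C2-C8 forms, so a five-membered ring with one nitrogen atom closes. In the drawn product C5-C8 drops to a single bond and N4-C7 drops to a single bond.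

The forecaster reasoned that the methylene end C2 would be the stronger nucleophilic end of partner A, since the cyano group should drain charge from C7. It thought that C8 would offer an open partner to that end, and it expected C2-C8 to be the shorter of the two new bonds at the saddle point. The forecaster argued that C7-C5 would join two substituted carbons, and it expected that bond to trail and to be the longer one. With both new bonds still long and the ring still open, the transition state should come early on the path. For the energy, the forecaster expected a small electronic barrier. The forecaster reasoned that joining two molecules into one would cost freedom of motion, and that this cost should make up the larger part of the free-energy barrier.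

Now the geometry. The optimised saddle point has a single imaginary frequency of 264i cm-1, and in it the calculation finds a C7-C5 distance of 2.23 Å at the transition state. On this contact, the forecast of 2.38 Å for C7-C5 came out 0.15 Å too long, which counts as a hit. The other new bond appears with a C2-C8 distance of 2.62 Å. The forecast of 2.20 Å for C2-C8 came out 0.42 Å too short. Set side by side, C2-C8 at the transition state, 2.62 Å, is longer than C7-C5, 2.23 Å. The motion across the saddle point can be divided between the two contacts: of the stretching of the two forming bonds in the imaginary mode, C7-C5 makes up 70%.

How far have the bonds come at this point? A word on the quantities that answer this: the charges are IAO charges and the bond orders are of Wiberg's kind, in the IAO basis, at B3LYP-D3(BJ)/def2-SVP. Computed for the two new bonds, C7-C5 has made 34% of its change in bond order at the transition state, and C2-C8 has made 19% of its change in bond order. The old multiple bonds of the two partners are still there, with a bond order of 1.47 for C5-C8 and a bond order of 1.44 for C2-N4, which is drawn single but is partly double by resonance in partner A. Electron density has also moved between the molecules, since partner A has given up 0.20 e of charge at the transition state. As to where on the path this structure lies, the blind forecast that the transition state would be early holds: this is an early transition state.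

The energies remain, and their convention comes with them: what follows is free energy (low modes after Grimme, 1 M) at ωB97M-V/def2-TZVP on geometries from B3LYP-D3(BJ)/def2-SVP in the gas phase wherever nothing else is named, with each barrier counted from the separated molecules. The electronic part can be split into what it costs to bend each molecule and what the bent molecules get back from each other: the 6.9 kcal/mol of electronic energy to distort partner A, the 8.2 kcal/mol of electronic energy to distort partner B and the electronic interaction energy of -21.3 kcal/mol between them add up to the barrier of -6.2 kcal/mol in electronic energy above the separated molecules at B3LYP-D3(BJ)/def2-SVP in the gas phase. For the ring closure as a whole the calculation gives a reaction energy in free energy (low modes after Grimme, 1 M) between the separate, relaxed molecules of the two sides at ωB97M-V/def2-TZVP//B3LYP-D3(BJ)/def2-SVP in the gas phase that comes to -44.1 kcal/mol. The height that the question asks for is a barrier in free energy (low modes after Grimme, 1 M) above the separated molecules at ωB97M-V/def2-TZVP//B3LYP-D3(BJ)/def2-SVP in the gas phase that comes to 10.9 kcal/mol. The blind forecast of 16.0 kcal/mol for the barrier in free energy (low modes after Grimme, 1 M) above the separated molecules at ωB97M-V/def2-TZVP//B3LYP-D3(BJ)/def2-SVP in the gas phase came out 5.1 kcal/mol too high.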